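For `COC(OC)[CH2:7][C:2]Cl>>COC(OC)/[CH:7]=[CH:2]\Cl` and `Fc1ccc([CH2:7][C:2][Cl:3])cc1>>Fc1ccc(/[CH:7]=[CH:2]\[Cl:3])cc1`, what does the exchange of the group on C7, dimethoxymethyl for 4-fluorophenyl, do to the barrier and to the transition state?

Both reactions keep the same reacting core. C2 bears a chlorine atom and no hydrogen, and it is bonded to C7, which carries H7. In each reaction H7 moves across to C2 in the same step: H7-C2 forms, H7-C7 breaks, and C7-C2 rises to a double bond. The one difference is the group on C7, and C7 is itself a reacting atom, the carbon that loses H7. How high is the barrier in each member? At the transition state, how long is each bond to H7, and how far has it come? Where does each step end?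

The setting, unless another is named: electronic energy, ωB97M-V/def2-TZVP//B3LYP-D3(BJ)/def2-SVP, the gas phase, with a barrier measured from the reactant at its lowest located minimum. In the calculation, from the dimethoxymethyl member to the 4-fluorophenyl member the barrier in electronic energy above the reactant at its lowest located minimum at ωB97M-V/def2-TZVP//B3LYP-D3(BJ)/def2-SVP in the gas phase goes down by 1.6 kcal/mol, from 11.5 kcal/mol to 9.9 kcal/mol.

What differs at the saddle point? The bond orders are of Wiberg's kind, in the IAO basis, at B3LYP-D3(BJ)/def2-SVP. The group stands on C7. The next bond to ask about is H7-C7, the one that breaks at that carbon. For this bond, H7-C7 at the transition state of the 4-fluorophenyl member, 1.25 Å, is shorter than that bond at the transition state of the dimethoxymethyl member, 1.30 Å, and the share of its change in bond order that H7-C7 has made at the transition state of the dimethoxymethyl member, 47%, is larger than that at the transition state of the 4-fluorophenyl member, 40%. Then comes H7-C2, the new bond at the neighbouring carbon. For this bond too, H7-C2 at the transition state of the 4-fluorophenyl member, 1.40 Å, is longer than that bond at the transition state of the dimethoxymethyl member, 1.33 Å, and the share of its change in bond order that H7-C2 has made at the transition state of the dimethoxymethyl member, 45%, is larger than that at the transition state of the 4-fluorophenyl member, 36%.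

Now the two bonds to H7 within each member. H7-C2 at the transition state of the dimethoxymethyl member, 1.33 Å, and H7-C7, 1.30 Å, are about the same, and the transition state of the dimethoxymethyl member is central. H7-C7 at the transition state of the 4-fluorophenyl member, 1.25 Å, is shorter than H7-C2, 1.40 Å, and the transition state of the 4-fluorophenyl member is early.

At the other end of each path stands the product with its new double bond between C7 and C2. For these products, the reaction energy in electronic energy between the reactant and the product, each at its lowest located minimum at ωB97M-V/def2-TZVP//B3LYP-D3(BJ)/def2-SVP in the gas phase for the dimethoxymethyl member, -57.4 kcal/mol, is higher than that for the 4-fluorophenyl member, -59.4 kcal/mol.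

And the H7-C2 distance at the transition state, does it go along with the barrier?

In this pair the lower barrier in electronic energy above the reactant at its lowest located minimum at ωB97M-V/def2-TZVP//B3LYP-D3(BJ)/def2-SVP in the gas phase goes with the longer H7-C2 distance at the transition state.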